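How far apart do two calculations put the barrier of this step, and what should I allow for on the next one like it?

Start with what sits on and next to the reacting atoms in the reaction as drawn: `CC(=O)N(C)c1cccc[c:1]1[N+:4]#[C-:3]>>CC(=O)N(C)c1cccc[c:1]1[C:3]#[N:4]`. The step drawn here, read from left to right, is a rearrangement of an isocyanide to a nitrile.

Let us take the left side patiently. The reactant is a benzene ring of six carbons with two substituents on neighbouring ring carbons. C1 is one of those two carbons, and it bears the isocyano group through N4. That nitrogen is bonded to C1 on one side and to C3 on the other, with a triple bond drawn to C3. C3 is the end of the group and bears nothing further. The formal charges sit on this pair of atoms: plus on N4, minus on C3. One neighbour of C1 in the ring is the carbon that carries the amide nitrogen, and that nitrogen bears a methyl group and an acetyl group. The other neighbour of C1 is a ring carbon bearing a hydrogen.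

Now read across the arrow. Two bonds change: C1-C3 forms and C1-N4 breaks. The amide nitrogen with its methyl and acetyl groups appears unchanged on the right side. The link between C3 and N4 is drawn as a triple bond on both sides, so these two atoms stay joined. What is new in the product is the bond from ring carbon C1 to C3: C1 now bears a cyano group, with N4 at its end, and the formal charges are gone.

On geometries from B3LYP-D3(BJ)/def2-SVP throughout: electronic energies in the gas phase, with barriers from the reactant at its lowest located minimum. From B3LYP-D3(BJ)/def2-SVP to ωB97M-V/def2-TZVP this step's barrier goes from 41.1 kcal/mol to 36.3 kcal/mol: by -4.8 kcal/mol. Among the 192 steps of its class computed alike the median move is -5.0 kcal/mol; between -5.7 kcal/mol and -4.8 kcal/mol lie eight of ten: this step lies at the upper edge of that span. What to allow for on a next step of this class computed alike: 0.7 kcal/mol around the barrier at B3LYP-D3(BJ)/def2-SVP with the class's median added, as in eight of ten or more of these steps. For this step the sum is 36.1 kcal/mol and the barrier at ωB97M-V/def2-TZVP 36.3 kcal/mol: 0.2 kcal/mol apart, within the allowance.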